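`CC[N+:8](=[CH2:7])[O-:6].CCCC[C:4]#[CH:5]`

The nitrone carbon C7 is a bare methylene end, double-bonded to N8, and N8 also bears an ethyl group and the formally negative oxygen O6. The alkyne has a hydrogen on its terminal carbon C5 and a butyl chain on C4. The reaction as drawn is `CC[N+:8](=[CH2:7])[O-:6].CCCC[C:4]#[CH:5]>>CCCC[C:4]1=[CH:5][CH2:7][N:8](CC)[O:6]1`. The step drawn here, read from left to right, is a 1,3-dipolar cycloaddition of a nitrone to an alkyne. C7-C5 and O6-C4 form, so the product closes a five-membered ring through C4, C5, C7, N8 and O6. C7-N8 drops to a single bond, and a double bond remains between C4 and C5.

The forecaster reasoned that nothing on the reacting atoms was strongly activating. The forecaster assumed that the alkyne had no withdrawing group to lower the orbital gap. The barrier should then be that of a plain, unactivated addition. The forecaster argued that the linear triple bond would have to distort more than a double bond would. For the overall change, the forecaster reasoned that two pi bonds would be traded for two new sigma bonds. One carbon-carbon pi bond would stay in the ring. The forecaster judged that an electronic energy with no entropy penalty should leave the step downhill.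

How high is the saddle point? Unless something else is named, barriers are counted from the separated molecules and given in electronic energy, in the gas phase, at ωB97M-V/def2-TZVP//B3LYP-D3(BJ)/def2-SVP. The calculation finds a 13.2 kcal/mol barrier at ωB97M-V/def2-TZVP//B3LYP-D3(BJ)/def2-SVP in the gas phase, in electronic energy, above the separated molecules. The blind forecast of 16.0 kcal/mol for the barrier in electronic energy above the separated molecules at ωB97M-V/def2-TZVP//B3LYP-D3(BJ)/def2-SVP in the gas phase was 2.8 kcal/mol too high.

Zero-point energy comes next, and with it the saddle point stands at a 14.4 kcal/mol barrier at ωB97M-V/def2-TZVP//B3LYP-D3(BJ)/def2-SVP in the gas phase, in electronic energy with zero-point energy, above the separated molecules. Enthalpy brings a 13.9 kcal/mol barrier at ωB97M-V/def2-TZVP//B3LYP-D3(BJ)/def2-SVP in the gas phase, in enthalpy, above the separated molecules. Going from electronic energy to enthalpy at B3LYP-D3(BJ)/def2-SVP in the gas phase moves the barrier, counted from the separated molecules, by 0.7 kcal/mol: the two values count as about the same.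

The free energy of activation is the free-energy difference between the saddle point and the starting molecules, the quantity that governs the rate. The harmonic treatment yields a 27.0 kcal/mol barrier at ωB97M-V/def2-TZVP//B3LYP-D3(BJ)/def2-SVP in the gas phase, in free energy (harmonic, 1 atm), above the separated molecules. Going from electronic energy to free energy (harmonic, 1 atm) at B3LYP-D3(BJ)/def2-SVP in the gas phase raises the barrier, counted from the separated molecules, by 13.8 kcal/mol. The low modes after Grimme give a 27.6 kcal/mol barrier at ωB97M-V/def2-TZVP//B3LYP-D3(BJ)/def2-SVP in the gas phase, in free energy (low modes after Grimme, 1 atm), above the separated molecules. Moving the standard state from pressure to concentration gives a 25.1 kcal/mol barrier at ωB97M-V/def2-TZVP//B3LYP-D3(BJ)/def2-SVP in the gas phase, in free energy (harmonic, 1 M), above the separated molecules. The same standard state with the Grimme treatment gives a 25.7 kcal/mol barrier at ωB97M-V/def2-TZVP//B3LYP-D3(BJ)/def2-SVP in the gas phase, in free energy (low modes after Grimme, 1 M), above the separated molecules.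

The step leads on to the ring. The geometry level reports a reaction energy of -43.1 kcal/mol at B3LYP-D3(BJ)/def2-SVP in the gas phase, in electronic energy, between the minima at the two ends of the path. The path ends with a reaction energy of -45.1 kcal/mol at ωB97M-V/def2-TZVP//B3LYP-D3(BJ)/def2-SVP in the gas phase, in electronic energy, between the minima at the two ends of the path. The separated species show a reaction energy of -51.9 kcal/mol at ωB97M-V/def2-TZVP//B3LYP-D3(BJ)/def2-SVP in the gas phase, in electronic energy, between the separate, relaxed molecules of the two sides. The blind forecast of -45.0 kcal/mol for the reaction energy in electronic energy between the separate, relaxed molecules of the two sides at ωB97M-V/def2-TZVP//B3LYP-D3(BJ)/def2-SVP in the gas phase was 6.9 kcal/mol too high.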